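What sits around the reacting atoms, straight from the drawing: `CC[S+:2]([CH2:4][CH3:6])[CH-:7]c1ccco1>>[CH2:6]=[CH2:4].CC[S:2][CH2:7]c1ccco1`. S2 is a sulfonium centre with a formal plus charge, and it carries two ethyl groups and C7. C7 has a formal minus charge; besides S2 it carries one hydrogen and a furan ring, attached through the ring carbon next to the ring oxygen. One of the ethyl groups is the reacting one: C4 is its methylene carbon on S2, C6 its methyl carbon, and H6 one of the three hydrogens on C6. The step drawn here, read from left to right, is an alpha',beta elimination of a free sulfonium ylide over five centres, the ylide carbon taking the beta hydrogen, giving an alkene and a sulfide. In bond terms, H6-C7 forms, H6-C6 breaks, C4-S2 breaks, and C6-C4 rises to a double bond. Two products result: ethene, `[CH2:6]=[CH2:4]`, and the sulfide `CC[S:2][CH2:7]c1ccco1`. In the sulfide S2 is neutral and bears the remaining ethyl group and C7, and C7 is a neutral carbon with two hydrogens, the former H6 being the new one, beside the furan ring. Both barriers count from the reactant at its lowest located minimum, at B3LYP-D3(BJ)/def2-SVP in the gas phase, with geometries and harmonic frequencies of that level; in this class one molecule passes through the saddle point. The zero-point energy is the vibrational energy left at absolute zero; the saddle point's share less the starting point's is added to the electronic barrier. With zero-point energy the barrier of this step reads 16.1 kcal/mol, in electronic energy 18.8 kcal/mol: they differ by the correction, -2.7 kcal/mol. A median correction of -2.2 kcal/mol comes from 62 counted steps of the class; the range -2.4 kcal/mol to -1.9 kcal/mol covers four of five; the step told here lies under that range. Expect a further step's barrier with zero-point energy to be its electronic barrier less 2.2 kcal/mol, with a margin of 0.3 kcal/mol, as in at least four of five counted steps of the class. What the median correction gives here, 16.6 kcal/mol, misses the computed 16.1 kcal/mol by 0.5 kcal/mol: outside the margin. On the same geometries the more reliable ωB97M-V/def2-TZVP gives this step an electronic barrier of 27.7 kcal/mol.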